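`COC(=O)[C:3](/[CH:9]=[CH:4]/c1ccccn1)=[N+:1]=[N-:6]`

Note to self, for rereading later: start with what sits on the reacting atoms. C3 is the diazo carbon. It carries the methyl ester group and the vinyl unit, and it is bonded to N1, the central nitrogen of the diazo group, which has the positive formal charge. The terminal nitrogen N6 has the negative formal charge. The vinyl unit runs from C3 to C9 and then to C4, with C9 and C4 joined by a double bond as drawn. C9 bears one hydrogen and nothing else. C4 bears one hydrogen and a pyridine ring, joined through the ring carbon next to the pyridine nitrogen. The two atoms that have to meet are therefore N6 and C4, at opposite ends of the chain.

The whole step as drawn: `COC(=O)[C:3](/[CH:9]=[CH:4]/c1ccccn1)=[N+:1]=[N-:6]>>COC(=O)[C:3]1=[CH:9][C@@H:4](c2ccccn2)[N:6]=[N:1]1`.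

As drawn, from left to right, this step is a 1,5-electrocyclisation of a vinyldiazo compound to a 3H-pyrazole.

Now compare the two sides. The product as drawn holds a five-membered ring of three carbons and two nitrogens, and it carries no formal charges. C4-N6 is the one new bond, and it closes that ring. C9-C3 rises to a double bond. C4-C9 drops to a single bond, and so does C3-N1. N1-N6 is drawn as a double bond on both sides. The ester group stays on C3 and the pyridine ring stays on C4, which now carries a drawn stereocentre.

That leaves the open questions. How high is the climb? Where along the stretch of bond change does the saddle point lie? Does the path pause at an intermediate? And where does the product end lie relative to the reactant end?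

Conventions for everything below: the level is B3LYP-D3(BJ)/def2-SVP in the gas phase and the energies are given in electronic energy, unless something else is named; a barrier is counted from the minimum at the reactant end of the path. The bond orders are of Wiberg's kind, in the IAO basis and the charges are IAO charges.

The gap to watch is the one between C4 and N6, and in the calculation at 24% of the stretch of the path in which the bonds change the electronic energy at B3LYP-D3(BJ)/def2-SVP in the gas phase is 26.0 kcal/mol above the minimum at the reactant end of the path, with C4-N6 at 2.35 Å (bond order 0.24).

Next, the top of the climb: where is the saddle point, and how high does it stand? The transition state comes at 42% of the stretch of the path in which the bonds change. The step has a barrier in electronic energy above the minimum at the reactant end of the path at B3LYP-D3(BJ)/def2-SVP in the gas phase that comes to 28.2 kcal/mol. Beside it stands a barrier in electronic energy above the minimum at the reactant end of the path at ωB97M-V/def2-TZVP//B3LYP-D3(BJ)/def2-SVP in the gas phase that comes to 28.4 kcal/mol.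

How far have the bond changes come at that saddle point? Judged by how far the bond changes have come, the transition state is early. And the new ring bond on its own, where is its midpoint? C4-N6 reaches half of its change at 50% of the stretch of the path in which the bonds change. Is there an intermediate anywhere on the way? The path runs in one stage.

Past the saddle point, the gap between C4 and N6 is the thing to look at again, and here at 96% of the stretch of the path in which the bonds change the electronic energy at B3LYP-D3(BJ)/def2-SVP in the gas phase is 14.2 kcal/mol above the minimum at the reactant end of the path, with C4-N6 at 1.55 Å (bond order 0.94). The point at 96% of that stretch is not the path's end: its energy stands 8.0 kcal/mol above the minimum at the product end of the path. The step carries a 6.2 kcal/mol reaction energy in electronic energy between the minima at the two ends of the path at B3LYP-D3(BJ)/def2-SVP in the gas phase. B3LYP-D3(BJ)/def2-SVP puts this step's reaction energy too high: on the same geometries ωB97M-V/def2-TZVP gives -3.2 kcal/mol. Whether the step is uphill or downhill therefore depends on the level.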